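Start with what the drawings show. Two dienes meet the same partner, `O=C1C=CC(=O)[C:7](Br)=[CH:3]1`: the methoxy member brings `[CH2:8]=[CH:2][C:6](=[CH2:9])OC` and the fluoro member brings `[CH2:8]=[CH:2][C:6](=[CH2:9])F`. The one change is the group on C6. That carbon makes no new bond of its own; it stands between C2 and C9, and C9 is a methylene end of the diene. The other end is C8. In the partner, C3 and C7 carry the double bond that reacts, and bromine sits on C7. Two bonds must form, C8-C3 and C9-C7, so the changed group stands right next to an atom that gains a bond. The reacting atoms form a ring of six atoms, exo in both members.

What should the group on C6 do to the barrier? The forecaster reasoned that the oxygen lone pair of the methoxy group would push electron density into the diene. It expected that density to gather at C9, and it thought this match with brominated C7 would ease the bond formation there. The forecaster thought that fluorine would be a weak donor, its lone pairs held tightly and its inductive withdrawal cancelling the donation. The forecaster expected the methoxy member to have the lower barrier, and it expected a clear gap between the two members.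

What follows is electronic energy at ωB97M-V/def2-TZVP on geometries from B3LYP-D3(BJ)/def2-SVP in the gas phase wherever nothing else is named, with each barrier counted from the separated molecules. On the order of the two barriers: the blind forecast that the methoxy member would have the lower barrier holds: the barrier in electronic energy above the separated molecules at ωB97M-V/def2-TZVP//B3LYP-D3(BJ)/def2-SVP in the gas phase for the fluoro member, 18.4 kcal/mol, is higher than that for the methoxy member, 16.9 kcal/mol. As for the size of the difference, the blind forecast of 4.0 kcal/mol for the gap by which the methoxy member would lie below the other, both barriers taken in electronic energy above the separated molecules at ωB97M-V/def2-TZVP//B3LYP-D3(BJ)/def2-SVP in the gas phase, came out 2.5 kcal/mol too large. With fluorine in place of the methoxy group on C6, the barrier in electronic energy above the separated molecules at ωB97M-V/def2-TZVP//B3LYP-D3(BJ)/def2-SVP in the gas phase of the fluoro member lies 1.5 kcal/mol above that of the methoxy member.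

How far have the bonds come at the transition state? Bond orders are Wiberg bond orders in the IAO basis, at B3LYP-D3(BJ)/def2-SVP. Taking the two members side by side, the two members are about the same in the mean share of their change in bond order that the two forming bonds have made, the share of its change in bond order that C8-C3 has made and the share of its change in bond order that C9-C7 has made, all at the transition state. The transition state is early in both members.

How evenly do the two new bonds share the work? C9-C7 stands beside the changed group and C8-C3 at the other end of the diene. At the transition state of the methoxy member, C9-C7 and C8-C3 are about equally far along. Set against that, the synchronicity at the transition state of the fluoro member, 0.90, is smaller than that at the transition state of the methoxy member, 1.00.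

Where does the step end? In the products C2-C6 rises to a double bond and C6-C9, C2-C8 and C3-C7 drop to single bonds, with the group still on C6 and bromine still on C7. The calculation finds that the reaction energy in electronic energy between the separate, relaxed molecules of the two sides at ωB97M-V/def2-TZVP//B3LYP-D3(BJ)/def2-SVP in the gas phase for the methoxy member, -47.0 kcal/mol, is lower than that for the fluoro member, -45.9 kcal/mol.

One more look at the barriers remains, at the level used for the geometries. In that calculation, the barrier in electronic energy above the separated molecules at B3LYP-D3(BJ)/def2-SVP in the gas phase for the fluoro member, 12.2 kcal/mol, is higher than that for the methoxy member, 9.8 kcal/mol.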